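I start with the drawing. Here is the step: `CC(C)(C)O[C:2]1=[C:4](C)[C:1](=[O:10])[C:7](=[O:9])[O:6]1>>CC(C)(C)O[C:2]([C:4](C)=[C:1]=[O:10])=[O:6].[C-:7]#[O+:9]`. The ring has five atoms: O6, C2, C4, C1 and C7. C2 carries the tert-butoxy group and is double-bonded to C4. C4 carries a methyl group. C1 is a ketone carbon bearing O10. C7 is a carbonyl carbon bearing O9, and it sits between C1 and O6.

The step drawn here, read from left to right, is a loss of carbon monoxide from a furan-2,3-dione to an alpha-oxoketene.

I commit to the bond map. Two bonds must break: O6-C7 breaks and C7-C1 breaks. C7 leaves with O9 as carbon monoxide. C4-C2 drops to a single bond. O6-C2 rises to a double bond. C1-C4 rises to a double bond. The open chain ends in a ketene at C1 and an ester at C2.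

How high is the climb? From the structures one would expect both ring bonds to C7 to go in a single event. The forecaster reasoned that the barrier would be governed by the loss of those two sigma bonds before the new pi bonds form. It thought the opening of the ring should pay back part of that cost. It expected the departing carbonyl to help, since that group would already be on its way to carbon monoxide. The methyl group on C4 and the alkoxy group on C2 should push electron density toward the forming ketene and shave a little off the barrier.

For the reaction energy, the forecaster reasoned that two strong sigma bonds would be traded for the third bond of carbon monoxide plus a cumulated ketene system. It expected the opening of the ring to release some energy as well. It judged that the electronic energy change should be uphill, since a ketene would be reactive and the cyclic dione well stabilised.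

Time for an energy. The level is ωB97M-V/def2-TZVP//B3LYP-D3(BJ)/def2-SVP in the gas phase and the energies are given in electronic energy, unless something else is named; a barrier is counted from the reactant at its lowest located minimum.

For this step the calculation gives a barrier in electronic energy above the reactant at its lowest located minimum at ωB97M-V/def2-TZVP//B3LYP-D3(BJ)/def2-SVP in the gas phase that comes to 20.4 kcal/mol.

The blind forecast of 31.0 kcal/mol for the barrier in electronic energy above the reactant at its lowest located minimum at ωB97M-V/def2-TZVP//B3LYP-D3(BJ)/def2-SVP in the gas phase was 10.6 kcal/mol too high.

I walk through the kinds of energy now, one at a time. Zero-point energy comes next, with a barrier in electronic energy with zero-point energy above the reactant at its lowest located minimum at ωB97M-V/def2-TZVP//B3LYP-D3(BJ)/def2-SVP in the gas phase that comes to 18.2 kcal/mol.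

Then I write down a barrier in enthalpy above the reactant at its lowest located minimum at ωB97M-V/def2-TZVP//B3LYP-D3(BJ)/def2-SVP in the gas phase that comes to 18.6 kcal/mol.

The free energy of activation is the difference in free energy between the saddle point and the reactant, the quantity that enters a rate expression.

The harmonic treatment arrives at a barrier in free energy (harmonic, 1 atm) above the reactant at its lowest located minimum at ωB97M-V/def2-TZVP//B3LYP-D3(BJ)/def2-SVP in the gas phase that comes to 18.4 kcal/mol.

Treating the low modes after Grimme brings me to a barrier in free energy (low modes after Grimme, 1 atm) above the reactant at its lowest located minimum at ωB97M-V/def2-TZVP//B3LYP-D3(BJ)/def2-SVP in the gas phase that comes to 17.9 kcal/mol.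

The standard state is the last switch. On the harmonic line I read a barrier in free energy (harmonic, 1 M) above the reactant at its lowest located minimum at ωB97M-V/def2-TZVP//B3LYP-D3(BJ)/def2-SVP in the gas phase that comes to 18.4 kcal/mol.

On the Grimme line I read a barrier in free energy (low modes after Grimme, 1 M) above the reactant at its lowest located minimum at ωB97M-V/def2-TZVP//B3LYP-D3(BJ)/def2-SVP in the gas phase that comes to 17.9 kcal/mol.

Where does the step lead?

The path closes on a 3.4 kcal/mol reaction energy in electronic energy between the minima at the two ends of the path at ωB97M-V/def2-TZVP//B3LYP-D3(BJ)/def2-SVP in the gas phase.

The same path shows a 10.1 kcal/mol reaction energy in electronic energy between the minima at the two ends of the path at B3LYP-D3(BJ)/def2-SVP in the gas phase.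

The step carries a 4.2 kcal/mol reaction energy in electronic energy between the separate, relaxed molecules of the two sides at ωB97M-V/def2-TZVP//B3LYP-D3(BJ)/def2-SVP in the gas phase.

The blind forecast of 6.0 kcal/mol for the reaction energy in electronic energy between the separate, relaxed molecules of the two sides at ωB97M-V/def2-TZVP//B3LYP-D3(BJ)/def2-SVP in the gas phase was 1.8 kcal/mol too high, which counts as a hit.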